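A: Read the drawing: `C[C:6]1=[C:3](F)[CH2:8]O[CH2:4]1>>C[c:6]1[c:3](F)[cH:8]o[cH:4]1.[H][H]`. This is the fluoro member, `C[C:6]1=[C:3](F)[CH2:8]O[CH2:4]1`, a five-membered ring. The ring oxygen stands between C8 and C4, two methylene carbons, with H8 on C8 and H4 on C4. C3 bears fluorine and is joined to C8. C6 bears a methyl group and is joined to C4.

B: And the partner?

A: `C[C:6]1=[C:3](Oc2ccccc2)[CH2:8]O[CH2:4]1`, the phenoxy member: the same ring, with a phenoxy group on C3 in place of fluorine.

B: Which bonds change?

A: H8-H4 forms, H8-C8 breaks and C4-H4 breaks. C8-C3 and C6-C4 gain double-bond character, and C3-C6 drops to a single bond. In the fluoro case the ring ends as `Cc1cocc1F`, and a hydrogen molecule leaves.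

B: So the varied group stands on neither carbon that gives up a hydrogen?

A: Right. It stands on C3, next to C8, and C4 lies beyond C6.

B: What would one expect from the structures alone?

A: The forecaster thought both groups would act in one direction. It reasoned that fluorine would pull density out of the ring and out of H8-C8. It expected the phenoxy oxygen to donate into the ring and to stabilise the transition state. The forecaster concluded that the phenoxy member would have the lower barrier, by a small margin.

Barriers are counted from the reactant at its lowest located minimum; unless something else is named they are given in electronic energy, in the gas phase, at ωB97M-V/def2-TZVP//B3LYP-D3(BJ)/def2-SVP. On the direction of the effect, the blind forecast that the phenoxy member would have the lower barrier holds: the barrier in electronic energy above the reactant at its lowest located minimum at ωB97M-V/def2-TZVP//B3LYP-D3(BJ)/def2-SVP in the gas phase for the fluoro member, 57.2 kcal/mol, is higher than that for the phenoxy member, 54.6 kcal/mol.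

B: And the margin?

A: The blind forecast of 1.5 kcal/mol for the gap by which the phenoxy member would lie below the other, both barriers taken in electronic energy above the reactant at its lowest located minimum at ωB97M-V/def2-TZVP//B3LYP-D3(BJ)/def2-SVP in the gas phase, came out 1.1 kcal/mol too small, which counts as a hit.

B: What does the swap on C3 do to the barrier?

A: In the calculation, the barrier in electronic energy above the reactant at its lowest located minimum at ωB97M-V/def2-TZVP//B3LYP-D3(BJ)/def2-SVP in the gas phase of the fluoro member lies 2.6 kcal/mol above that of the phenoxy member.

B: Now the transition states. The group stands next to C8. Then H8-C8 is the bond to ask about, with C4-H4 beside it.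

A: By bond order is meant the Wiberg bond order in the IAO basis, by charge the IAO charge, at B3LYP-D3(BJ)/def2-SVP. For the phenoxy member, H8-C8 at the transition state of the phenoxy member, 1.52 Å, and C4-H4, 1.51 Å, are about the same. For the fluoro member, H8-C8 at the transition state of the fluoro member, 1.52 Å, and C4-H4, 1.51 Å, are about the same.

B: How far has each bond come?

A: At the transition state of the phenoxy member, H8-C8 and C4-H4 are about equally far along. At the transition state of the fluoro member, H8-C8 and C4-H4 are about equally far along.

B: And where on the path does the saddle point stand?

A: The transition state is central in both members.

B: What of the forming bond and the charges on the reacting atoms?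

A: The two members are about the same in the H8-H4 distance, the H8-C8 distance, the C4-H4 distance, the charge on H8, the charge on C8, the charge on C4 and the charge on H4, all at the transition state.

B: Where does the step end?

A: With the products apart, the reaction energy in electronic energy between the separate, relaxed molecules of the two sides at ωB97M-V/def2-TZVP//B3LYP-D3(BJ)/def2-SVP in the gas phase for the phenoxy member, 17.0 kcal/mol, is lower than that for the fluoro member, 18.9 kcal/mol.

B: And the barriers at the level of the geometries?

A: The barrier in electronic energy above the reactant at its lowest located minimum at B3LYP-D3(BJ)/def2-SVP in the gas phase for the phenoxy member, 51.6 kcal/mol, is lower than that for the fluoro member, 53.9 kcal/mol.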